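What barrier, what lengths of the boron-carbon bonds and what kind of transition state belong to the step `COC/[CH:9]=[CH:2]/[CH2:5][B:6]1OCCO1>>COC[C@@H:9]([CH:2]=[CH2:5])[B:6]1OCCO1`?

The forecaster could see the two structures and the bonds that change, and it could see no number of the calculation. As drawn, from left to right, this step is a 1,3-borotropic shift of an allylboron compound. The five-membered ring of the reactant holds two oxygen atoms. B6 is bonded to both of them and to C5, the methylene end of the chain C5, C2, C9. C9 carries the methoxymethyl group and is joined to C2 by the double bond. In the product B6 stands on C9, and C2 and C5 share the double bond at the end of the chain. B6-C9 forms and B6-C5 breaks, while C2-C9 drops to a single bond and C5-C2 rises to a double bond. The ring and the methoxymethyl group stay as drawn on both sides.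

The forecaster pictured B6 bridging C5 and C9 at the transition state. It reasoned that the empty orbital on boron would engage the double bond while the old bond stretched. It reasoned that the two oxygen atoms would feed lone-pair density into that orbital. That donation was expected to weaken boron as an acceptor. The forecaster concluded that the shift should be harder than for a boron bearing only carbon groups, and that this should set the height of the barrier. The forecaster judged that the two ends should lie close in energy. It reasoned that the two partial bonds to boron would be of one type. It expected a central transition state from these two points. Both boron-carbon distances should stand stretched beyond a normal single bond. The forecaster argued that the methoxymethyl group on C9 should weigh on the forming bond. It expected B6-C9 to be the longer of the two.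

Three questions are open at this point: the height, the lengths and the look of the saddle point. Each has its answer in the calculation, taken in that order.

Energies come next. Barriers are counted from the reactant at its lowest located minimum; unless something else is named they are given in electronic energy, in the gas phase, at ωB97M-V/def2-TZVP//B3LYP-D3(BJ)/def2-SVP. Across the whole step the calculation puts a 0.9 kcal/mol reaction energy in electronic energy between the separate, relaxed molecules of the two sides at ωB97M-V/def2-TZVP//B3LYP-D3(BJ)/def2-SVP in the gas phase. For the climb to the saddle point it gives a 41.8 kcal/mol barrier in electronic energy above the reactant at its lowest located minimum at ωB97M-V/def2-TZVP//B3LYP-D3(BJ)/def2-SVP in the gas phase. The blind forecast of 33.0 kcal/mol for the barrier in electronic energy above the reactant at its lowest located minimum at ωB97M-V/def2-TZVP//B3LYP-D3(BJ)/def2-SVP in the gas phase came out 8.8 kcal/mol too low.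

Now the lengths, starting with the forming bond. The path closes with B6-C9 measuring 1.58 Å at the product end of the path. The optimised structure of the saddle point has B6-C9 measuring 1.81 Å at the transition state. The forecast of 2.25 Å for B6-C9 came out 0.44 Å too long.

The breaking bond comes next. The path opens with B6-C5 measuring 1.57 Å at the reactant end of the path. The same optimised structure has B6-C5 measuring 1.87 Å at the transition state. The forecast of 2.15 Å for B6-C5 came out 0.28 Å too long. B6-C9 at the transition state, 1.81 Å, is shorter than B6-C5, 1.87 Å. The forecast that B6-C9 would be the longer of the two does not hold.

The look of the saddle point remains. By bond order is meant the Wiberg bond order in the IAO basis, by charge the IAO charge, at B3LYP-D3(BJ)/def2-SVP. The calculation assigns a bond order of 0.54 for B6-C9 at the transition state and a bond order of 0.49 for B6-C5. The carbon chain between them shows a bond order of 1.30 for C5-C2 and a bond order of 1.24 for C2-C9.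

Charges come in pairs here, with the reactant value named first. The boron pair is B6 with a charge of 0.50 e at the reactant end of the path and B6 with a charge of 0.48 e at the transition state. The pair at the carbon that boron leaves is C5 with a charge of -0.40 e at the reactant end of the path and C5 with a charge of -0.36 e at the transition state. The pair at the carbon that boron reaches is C9 with a charge of -0.18 e at the reactant end of the path and C9 with a charge of -0.23 e at the transition state.

Along the path the bonds change in one stage. On the bonds to boron, B6-C9 stands at 56% of its change in bond order at the transition state, and B6-C5 stands at 50% of its change in bond order. The two forming and breaking bonds have made 53% of their change in bond order on average. The blind forecast that the transition state would be central holds: this is a central transition state.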